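Start from the groups at the reacting atoms, as drawn: `O=[N+]([O-])c1ccc([C@@:4]2(C(F)(F)F)[CH2:8][C:1](=O)[O:3]2)cc1>>O=[C:1]=[CH2:8].O=[N+]([O-])c1ccc([C:4](C(F)(F)F)=[O:3])cc1`. The step drawn here, read from left to right, is a [2+2] cycloreversion of a beta-lactone to a ketene and a carbonyl compound.

C4 carries a trifluoromethyl group and a benzene ring with a nitro group para to C4, and it bears no hydrogen. Its other two bonds run to O3 and C8. C8 is a methylene carbon: beyond its two ring bonds, only its two hydrogens sit on it. C1 is the carbonyl carbon, joined to C8 and O3 and double-bonded to an oxygen that has no label. O3 is the ring oxygen, bonded to C4 and C1. These four atoms, C4, C8, C1 and O3, make up the four-membered ring of the beta-lactone `O=[C:1]1[CH2:8][C@@:4](c2ccc([N+](=O)[O-])cc2)(C(F)(F)F)[O:3]1`, and C4 is a stereocentre there, with its configuration drawn.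

The product side holds two molecules. One is the ketene `[CH2:8]=[C:1]=O`, made up of C8, C1 and the carbonyl oxygen. The other is the carbonyl compound `[O:3]=[C:4](c1ccc([N+](=O)[O-])cc1)C(F)(F)F`, an aryl ketone with C4 as its carbonyl carbon and O3 as its oxygen. Two ring bonds break: C8-C4 and O3-C1. C8-C1 rises to a double bond, and C4-O3 rises to a double bond. Both of these pairs are already bonded in the ring, and no pair of atoms is newly joined. In the ketene, C1 has two double bonds, one to C8 and one to its oxygen, and C8 is the methylene end. In the ketone, C4 has three neighbours and is no stereocentre.

The energies are electronic, in the gas phase; reaction energies are differences between the separate, relaxed molecules of the two sides; the two levels differ in how the energy is computed, not in the structures: the geometries are those of B3LYP-D3(BJ)/def2-SVP. At B3LYP-D3(BJ)/def2-SVP this step's reaction energy is 31.8 kcal/mol; at B3LYP-D3(BJ)/def2-TZVP it is 25.0 kcal/mol, a shift of -6.8 kcal/mol. Over 167 counted steps of this class, shifts run from -7.3 kcal/mol to -5.4 kcal/mol in eight cases of ten, with a median of -5.9 kcal/mol; among those counted, this step lies inside that span. For a further step of this class, take 5.9 kcal/mol off its reaction energy at B3LYP-D3(BJ)/def2-SVP to estimate the one at B3LYP-D3(BJ)/def2-TZVP; 1.4 kcal/mol is the margin, that span's farthest reach from its median; the margin is on the shift between the two levels alone, not on how accurate either level is. Applied to this step, the rule turns 31.8 kcal/mol into 25.9 kcal/mol (less 5.9 kcal/mol); the calculation at B3LYP-D3(BJ)/def2-TZVP has 25.0 kcal/mol, 0.9 kcal/mol away, inside the margin. B3LYP-D3(BJ)/def2-TZVP puts this step's reaction energy too low: on the same geometries ωB97M-V/def2-TZVP gives +32.9 kcal/mol.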